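`CC(C)(N)[N+:5](C)([O-:1])[CH2:9]C`

Take N5 in the reactant and read off what it carries: a methyl group, the oxygen O1, the methylene carbon C9 of an ethyl group, and a carbon that bears two methyl groups and an amino group, with no hydrogen on it. Here is the reaction as drawn: `CC(C)(N)[N+:5](C)([O-:1])[CH2:9]C>>CC(C)(N)[N:5](C)[O:1][CH2:9]C`. A class here gathers steps in which the same bonds change; in this step a carbon-oxygen bond forms and a carbon-nitrogen bond breaks; its fellow members are steps that start from one molecule, from a public data set, recomputed here. The sorting looks at the changing bonds and at which of them share an atom, at nothing beyond in the molecule; the members hold up to 10 non-hydrogen atoms.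

What charges do you see on the left? N5 is drawn with a formal plus charge and O1 with a formal minus charge, and O1 has N5 as its only bonded neighbour, so the reactant is a neutral amine oxide. Which atom changes partner? It is C9, which carries two hydrogens and the methyl end of the ethyl group. You can trace it on the labels: the C9-N5 bond breaks and the C9-O1 bond forms, in the same step. O1 and N5 are directly bonded, so C9 passes from an atom to its immediate neighbour. What is new on the right? The new bond puts the ethyl group on O1, which now has two bonded neighbours and no formal charge, and N5, formally uncharged as well, now bears three groups, one of them the ethoxy oxygen.

Both barriers are electronic energies in the gas phase, counted from the minimum at the reactant end of the path, on geometries from B3LYP-D3(BJ)/def2-SVP. The barrier of this step: 56.4 kcal/mol at B3LYP-D3(BJ)/def2-SVP; 57.7 kcal/mol at ωB97M-V/def2-TZVP; the move, +1.3 kcal/mol. Among the 145 steps of its class computed alike the median move is +0.6 kcal/mol; between -2.4 kcal/mol and +2.8 kcal/mol lie eight of ten: this step lies inside that span. The class moves by +0.6 kcal/mol in the median, by less than its allowance; on a single step the median may help or not; the barrier at ωB97M-V/def2-TZVP of a next step computed alike is estimated by its barrier at B3LYP-D3(BJ)/def2-SVP with the class's median added, give or take 3.0 kcal/mol: eight of ten or more of the counted steps lay inside. This step's own two misses: 1.3 kcal/mol with nothing added, 0.7 kcal/mol with the median added (57.0 kcal/mol against 57.7 kcal/mol); the second is within the allowance. This step is itself among the 145 steps counted.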